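`O=[C:5]1[CH2:6][C:9](c2ccco2)=[CH:1][C@H:7](c2ccccc2)[O:8]1`

A: The reactant is a six-membered lactone ring. A phenyl group sits on C7, which also carries the ring oxygen O8. A furyl group sits on C9, which is double-bonded to C1. C5 is the carbonyl carbon of the lactone, and C6 is the methylene group between C5 and C9.

B: And what is drawn on the other side?

A: The step as drawn is `O=[C:5]1[CH2:6][C:9](c2ccco2)=[CH:1][C@H:7](c2ccccc2)[O:8]1>>O=[C:5]=[O:8].c1ccc(/[CH:7]=[CH:1]\[C:9](c2ccco2)=[CH2:6])cc1`. C5 and O8 end up in carbon dioxide. C7, C1, C9 and C6 end up in the chain of the diene, with the phenyl group still on C7 and the furyl group still on C9.

A: As drawn, from left to right, this step is a retro-hetero-Diels-Alder loss of carbon dioxide from a 3,6-dihydro-2-pyranone to a diene.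

B: Which bonds does that touch?

A: Two bonds break, C6-C5 and C7-O8. C6-C9 rises to a double bond, C1-C7 rises to a double bond, O8-C5 rises to a double bond, and C9-C1 drops to a single bond.

B: What would one expect from these structures alone about the shape of the path?

A: The forecaster reasoned that nothing radical or ionic would need to form, and it expected one cyclic transition state. It pictured the pi system shifting as C5 and O8 closed up into the carbon dioxide fragment. A single stage with no intermediate would then be the natural path.

B: Would the two breaking bonds go at the same pace?

A: The forecaster argued that they would differ. It reasoned that stretching C7-O8 would be cheap, with benzylic and allylic character building at C7 and carboxylate-like character on O8. It granted that breaking C6-C5 would also gain conjugation. It thought a carbon-carbon bond would be intrinsically stronger. It expected the charge developing on C6 to be less well stabilized than the positive character at C7. So C7-O8 should change before C6-C5. It pictured C7-O8 much elongated at the saddle point while C6-C5 had only begun to stretch.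

B: Where should the saddle point lie, and what should set its height?

A: The forecaster reasoned that the electronic energy change would be close to neutral or mildly uphill, so the transition state should lie central. It reasoned that the phenyl and furyl groups would lower the barrier through conjugation in the transition state.

B: Then to the calculation. What do its numbers refer to?

A: What follows is electronic energy at B3LYP-D3(BJ)/def2-SVP in the gas phase wherever nothing else is named, with each barrier counted from the minimum at the reactant end of the path. The bond orders are of Wiberg's kind, in the IAO basis.

B: Near the start of the stretch, what is there to see at C6-C5 and C7-O8?

A: In the calculation, 2% into the stretch of the path in which the bonds change, the electronic energy at B3LYP-D3(BJ)/def2-SVP in the gas phase stands at 11.2 kcal/mol above the minimum at the reactant end of the path; C6-C5 is 1.52 Å long (bond order 0.94), C7-O8 is 1.61 Å long (0.81).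

B: Where is the saddle point, and how high?

A: The transition state comes at 57% of the stretch of the path in which the bonds change. The climb comes out as a barrier of 34.6 kcal/mol in electronic energy above the minimum at the reactant end of the path at B3LYP-D3(BJ)/def2-SVP in the gas phase. Beside it stands a barrier of 43.0 kcal/mol in electronic energy above the minimum at the reactant end of the path at ωB97M-V/def2-TZVP//B3LYP-D3(BJ)/def2-SVP in the gas phase. The blind forecast of 33.0 kcal/mol for the barrier in electronic energy above the minimum at the reactant end of the path at B3LYP-D3(BJ)/def2-SVP in the gas phase came out 1.6 kcal/mol too low, which counts as a hit. For the place of the saddle point, the blind forecast that the transition state would be central holds: judged by how far the bond changes have come, the transition state is central.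

B: What do the two breaking bonds look like up there?

A: Computed along the path, 57% into the stretch of the path in which the bonds change, the electronic energy at B3LYP-D3(BJ)/def2-SVP in the gas phase stands at 34.6 kcal/mol above the minimum at the reactant end of the path; C6-C5 is 1.72 Å long (bond order 0.67), C7-O8 is 2.35 Å long (0.18). At the transition state, C6-C5 is less advanced than C7-O8.

B: Do they change together or one after the other?

A: Take each bond on its own. C7-O8 is half changed at 35% of the stretch of the path in which the bonds change, and C6-C5 is half changed at 69% of that stretch. On the sequence, the blind forecast that C7-O8 would change before C6-C5 along the path holds: along the path C7-O8 changes before C6-C5.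

B: And how do C6-C5 and C7-O8 stand at the close of the stretch?

A: By the calculation, 98% into the stretch of the path in which the bonds change, the electronic energy at B3LYP-D3(BJ)/def2-SVP in the gas phase stands at 18.2 kcal/mol above the minimum at the reactant end of the path; C6-C5 is 2.32 Å long (bond order 0.10), C7-O8 is 2.63 Å long (0.01). At 98% of that stretch the path is not yet at its end: the energy there lies 16.3 kcal/mol above the minimum at the product end of the path. The calculation gives a 1.9 kcal/mol reaction energy in electronic energy between the minima at the two ends of the path at B3LYP-D3(BJ)/def2-SVP in the gas phase.

B: What shape does the whole path have?

A: The blind forecast that the path would run in one stage holds: the path runs in one stage.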